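A: Start with the ether as drawn, `C/[CH:9]=[CH:5]/[CH2:8][O:1][c:11]1[cH:10][cH:4][cH:6][cH:7][cH:2]1`. O1 links the ring carbon C11 to the methylene C8. C8 is bonded to C5, C5 is doubly bonded to C9, and C9 carries a methyl group. C10 is the ring carbon next to C11 and bears a hydrogen.

B: And the product?

A: It is the dienone `C[C@@H:9]([CH:5]=[CH2:8])[C@@H:10]1[C:11](=[O:1])[CH:2]=[CH:7][CH:6]=[CH:4]1`. C10-C9 forms and O1-C8 breaks. C11-O1 rises to a double bond, C8-C5 rises to a double bond, and C5-C9 drops to a single bond. The reacting atoms O1, C8, C5, C9, C10 and C11 make a ring of six in the transition state, and the calculation finds it as a chair.

B: What would one expect from the structures alone?

A: The forecaster reasoned that a cyclic shift of this kind should have no intermediate, so it expected one stage with one transition state. The forecaster argued that the benzene ring would have to give up its special stability, which should raise the cost. It thought that the strong carbonyl group and the methyl group on the bond-forming end would help somewhat. From that balance it guessed its barrier.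

B: And the sequence of the two sigma bonds?

A: The forecaster reasoned that phenoxide-like character growing on the oxygen would stabilise a dissociative arrangement, so it expected the breaking to run ahead of the making. The forecaster judged that the transition state would be central, since it pictured the new bond as still long there.

B: Then set the conventions and walk the path.

A: For the energies, barriers are counted from the minimum at the reactant end of the path; unless something else is named they are given in electronic energy, in the gas phase, at B3LYP-D3(BJ)/def2-SVP. For the electronic measures, the charges are IAO charges and the bond orders are of Wiberg's kind, in the IAO basis.

B: Where do the two ends C9 and C10 stand at the start of the stretch, and how is the ether bond there?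

A: The calculation gives this starting picture of the molecule: at 2% of the stretch of the path in which the bonds change the electronic energy at B3LYP-D3(BJ)/def2-SVP in the gas phase is 12.2 kcal/mol above the minimum at the reactant end of the path, with C10-C9 at 2.65 Å (bond order 0.04), O1-C8 at 1.51 Å (0.87).

B: Next I would look beyond the top, at the same two bonds.

A: On the product side of the path, at 76% of that stretch the energy is 31.2 kcal/mol, with C10-C9 at 1.98 Å (bond order 0.61), O1-C8 at 2.39 Å (0.10).

B: Where exactly does the top sit between those points?

A: According to the calculation, the transition state lies at 57% of the stretch of the path in which the bonds change. On that placement, the blind forecast that the transition state would be central holds: judged by how far the bond changes have come, the transition state is central.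

B: Do the two bonds change at one pace?

A: The calculation finds that O1-C8 reaches half of its change at 37% of the stretch of the path in which the bonds change, while C10-C9 reaches half of its change at 64% of that stretch. On the sequence, the blind forecast that O1-C8 would change before C10-C9 along the path holds: along the path C10-C9 lags behind O1-C8.

B: Is there any resting place on the way?

A: On the form of the path, the forecast that the path would run in one stage holds: the path runs in one stage.

B: How high is the top?

A: The calculation gives a 34.2 kcal/mol barrier in electronic energy above the minimum at the reactant end of the path at B3LYP-D3(BJ)/def2-SVP in the gas phase. A single-point energy on the same geometries gives a 40.1 kcal/mol barrier in electronic energy above the minimum at the reactant end of the path at ωB97M-V/def2-TZVP//B3LYP-D3(BJ)/def2-SVP in the gas phase.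

B: And the guessed height?

A: For the path's own barrier, the blind forecast of 33.0 kcal/mol for the barrier in electronic energy above the minimum at the reactant end of the path at B3LYP-D3(BJ)/def2-SVP in the gas phase came out 1.2 kcal/mol too low, which counts as a hit.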